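Could you take me through this step, atom by atom, and then tell me what margin to keep on a further step of its kind?

Gladly. Begin with what sits at the reacting atoms on the two sides as drawn: `[CH2:5]=[O+:3][O-:2].C1COC(C[OH:7])O1>>C1COC(C[O:7][CH2:5][O:3][OH:2])O1`.

As drawn, from left to right, this step is an addition of the O-H bond of a single water or alcohol molecule across a carbonyl oxide, computed in the gas phase.

On the left stands `[CH2:5]=[O+:3][O-:2]`, the carbonyl oxide. Its carbon C5 bears two hydrogens and no other group. C5 is double-bonded to O3, which carries the positive formal charge and is joined to O2, which carries the negative one. The partner is the alcohol `[OH:7]CC1OCCO1`. Its oxygen O7 holds H7 and sits on a methylene group, and that methylene group is attached to a ring. The ring has five members, three carbons and two oxygens. The ring carbon bearing the side chain lies between the two ring oxygens.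

On the right stands one molecule, `[OH:2][O:3][CH2:5][O:7]CC1OCCO1`. Two bonds are new in it: C5-O7 forms, and O2-H7 forms. The O7-H7 bond is lost, so H7 passes from O7 to O2. C5-O3 drops to a single bond. O7 now links C5 to the methylene group, and O2 and H7 complete a hydroperoxide group on C5. Neither formal charge remains on the product side.

By reaction energy is meant the difference between the separate, relaxed molecules of the two sides; electronic energies in the gas phase are used throughout; one set of geometries, optimised at B3LYP-D3(BJ)/def2-SVP, serves both levels.

For this step the calculation gives a reaction energy of -54.6 kcal/mol at M06-2X/def2-TZVP and of -52.8 kcal/mol at ωB97M-V/def2-TZVP; that is a shift of +1.8 kcal/mol.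

Among the 95 steps counted for this class, the median shift is +1.6 kcal/mol and eight of ten fall between +0.5 kcal/mol and +2.2 kcal/mol; this step, one of those counted, lies inside that span.

With a further step of this class in hand, its reaction energy at M06-2X/def2-TZVP plus 1.6 kcal/mol stands for the one at ωB97M-V/def2-TZVP, give or take 1.1 kcal/mol, as far as that span reaches from the median; what the margin covers is the shift's spread among the counted steps, not the error of either level.

This step by the rule: -54.6 kcal/mol plus 1.6 kcal/mol comes to -53.0 kcal/mol, against -52.8 kcal/mol at ωB97M-V/def2-TZVP; the difference, 0.2 kcal/mol, is inside the margin.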